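`C[C@H]1C[C@H](C)[CH2:6][N:4]([C:5](=[O:1])[c:2]2ccc(CSc3cccc4c3CN([C@@H]3CCC(=O)NC3=O)C4=O)c[cH:7]2)[CH2:3]1`

The neural network potential OrbMol v2 supplied both energies and geometries.

I begin at the far end, at the glutarimide ring. Its pair of carbonyl groups flanks the imide nitrogen. A stereogenic ring carbon bonds this ring to the nitrogen of an isoindolinone. I cross that fused lactam to its benzene ring and find a sulfur atom there. A methylene links the sulfur to a second benzene ring. I walk around that ring to the opposite position, where C2 bears C5. C7 is the ring carbon beside C2. C5 carries O1 and N4. N4 sits in a piperidine ring and bonds to C3 and C6. Methyl groups sit on the ring carbons just beyond C3 and C6, and a methylene lies between those carbons. The moving part is C5-N4.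

The step is a rotation around the bond from carbon to nitrogen of a tertiary amide.

The drawing leaves me with questions. Which neighbour of N4 ends up beside O1? How far does C5-N4 stretch at the top? Does N4 keep its shape on the way up? Does the benzene ring hold its angle to the carbonyl? What does the crossing cost, and do the two ends differ?

I take the torsions first. In the starting form the dihedral angle O1-C5-N4-C3 is about 160°, at the top of the barrier 59°, in the final form about 5°. The torsion angle O1-C5-N4-C6 passes from about -5° through -66° at the top of the barrier to about -165°. C6 and C3 trade places: C6 is on the side of O1 in the starting form, C3 in the final form. At the top of the barrier both groups on N4 lean toward O1, one on each face of the carbonyl plane.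

Now I check the bonds. C5-N4 moves from 1.36 Å in the starting form to 1.43 Å at the top of the barrier and to 1.36 Å in the final form. C5-O1 passes from 1.22 Å in the starting form to 1.21 Å at the top of the barrier and to 1.22 Å in the final form. The sum of the three bond angles at N4 goes from 358° in the starting form to about 335° at the top of the barrier and to 359° in the final form.

I turn to the benzene ring on C5. A turn about C5-C2 comes with the motion. In the starting form the departure from flat about C5-C2 is about 55°, at the top of the barrier about 0°, in the final form about 50°. At the top of the barrier C5-C2 comes to 1.49 Å; it is 1.50 Å in the starting form and 1.50 Å in the final form.

The potential approximates ωB97M-V/def2-TZVPD.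

Now I read the energies.

Gas-phase electronic energy is meant, measured from the starting minimum.

I find a barrier of 13.8 kcal/mol for this crossing.

The path was traced from one starting conformer.

End minus start comes to 0.3 kcal/mol, and the two count as level.

Just one of the two paths over the top was computed.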